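Read from the drawing, `Br[C:6]#[N+:5][O-:3].C[C:7](C)=[CH:4]c1ccccc1F>>C[C:7]1(C)[O:3][N:5]=[C:6](Br)[C@@H:4]1c1ccccc1F` puts a bromine atom on C6 and a formal negative charge on O3, which is bonded to N5, the atom with the formal positive charge. On the alkene, C7 bears two methyl groups, and C4 bears one hydrogen and a phenyl ring with a fluorine atom on the ring carbon next to the point of attachment. The step drawn here, read from left to right, is a 1,3-dipolar cycloaddition of a nitrile oxide to an alkene. Two bonds form, C6-C4 and O3-C7, and a five-membered ring closes that holds O3, N5, C6, C4 and C7. C4-C7 drops to a single bond, and C6-N5 is drawn as a triple bond on the left and as a double bond on the right. At the saddle point the reacting atoms form a ring of five atoms. That saddle point and the minima on both sides were optimised at B3LYP-D3(BJ)/def2-SVP, and every other level here is a single point on those geometries. How high is the barrier at the level of the geometry, and what does each other level give for this saddle point? The level is B3LYP-D3(BJ)/def2-SVP in the gas phase, the energies are given in electronic energy and a barrier is counted from the separated molecules, unless something else is named.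

The step has a barrier that comes to 4.3 kcal/mol above the separated molecules, in electronic energy at B3LYP-D3(BJ)/def2-SVP in the gas phase. Taking the dispersion term away, the same structures carry a barrier that comes to 13.8 kcal/mol above the separated molecules, in electronic energy at B3LYP/def2-SVP//B3LYP-D3(BJ)/def2-SVP in the gas phase. With the dispersion term kept and the basis set changed, the calculation yields a barrier that comes to 2.1 kcal/mol above the separated molecules, in electronic energy at B3LYP-D3(BJ)/6-31G(d)//B3LYP-D3(BJ)/def2-SVP in the gas phase. The remaining single point comes to a barrier that comes to 8.7 kcal/mol above the separated molecules, in electronic energy at M06-2X/6-31G(d)//B3LYP-D3(BJ)/def2-SVP in the gas phase.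

Now the reaction energies, in the same order of levels. The step has a reaction energy of -52.7 kcal/mol between the separate, relaxed molecules of the two sides, in electronic energy at B3LYP-D3(BJ)/def2-SVP in the gas phase. For the same minima, the calculation returns a reaction energy of -43.1 kcal/mol between the separate, relaxed molecules of the two sides, in electronic energy at B3LYP/def2-SVP//B3LYP-D3(BJ)/def2-SVP in the gas phase. The next single point yields a reaction energy of -58.0 kcal/mol between the separate, relaxed molecules of the two sides, in electronic energy at B3LYP-D3(BJ)/6-31G(d)//B3LYP-D3(BJ)/def2-SVP in the gas phase. The remaining one comes to a reaction energy of -64.0 kcal/mol between the separate, relaxed molecules of the two sides, in electronic energy at M06-2X/6-31G(d)//B3LYP-D3(BJ)/def2-SVP in the gas phase.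

What separates each barrier from the one at the level of the geometry? At B3LYP-D3(BJ)/def2-SVP, in electronic energy, the D3(BJ) dispersion term lowers the barrier, counted from the separated molecules, by 9.5 kcal/mol. For the change of basis set, going from B3LYP-D3(BJ)/def2-SVP to B3LYP-D3(BJ)/6-31G(d)//B3LYP-D3(BJ)/def2-SVP, in electronic energy in the gas phase, lowers the barrier, counted from the separated molecules, by 2.2 kcal/mol. For the remaining level, going from B3LYP-D3(BJ)/def2-SVP to M06-2X/6-31G(d)//B3LYP-D3(BJ)/def2-SVP, in electronic energy in the gas phase, raises the barrier, counted from the separated molecules, by 4.4 kcal/mol.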